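`CC(=O)OC[N+:6]([BH-:5](C)C)=[CH2:2]`

H5-C2 has to be made and B5-H5 has to be broken in `CC(=O)OC[N+:6]([BH-:5](C)C)=[CH2:2]>>CC(=O)OC[N:6]([B:5](C)C)[CH3:2]`. As drawn, from left to right, this step is a hydride shift from boron to carbon in the Lewis adduct of a borane and an imine. The step starts from the Lewis adduct of the borane and the imine, and the B-N bond stays; the saddle point and the path are computed here for that adduct alone, in the gas phase. In the reactant, N6 carries the formal plus charge and has three partners: C2, a terminal methylene carbon joined to it by a double bond; B5; and the methylene carbon of the acetoxymethyl group, whose oxygen links it to the acetyl carbonyl. B5 carries the formal minus charge, and its four partners are N6, H5 and two methyl groups. H5 passes from B5 to C2, two neighbours of N6. C2 ends as a methyl carbon on N6, and C2-N6 drops to a single bond. In the product, `CC(=O)OC[N:6]([B:5](C)C)[CH3:2]`, neither B5 nor N6 carries a formal charge. B5 has three partners, N6 and the two methyl groups, and N6 has three partners, B5, C2 and the acetoxymethyl carbon. Nothing was optimised in a solvent model: the gas-phase geometries are kept, and the energy in such a model is computed on them as they are; all barriers rest on electronic energies from B3LYP-D3(BJ)/def2-SVP; barriers are heights above the reactant at its lowest located minimum. The barrier of this step is 25.4 kcal/mol in the gas phase, 27.2 kcal/mol in a conductor-like polarizable continuum model of toluene, and the shift is +1.8 kcal/mol. Taking the 108 counted steps of the class together, the same change of medium shifts the barrier by +1.4 kcal/mol in the median, and by +1.0 kcal/mol to +1.8 kcal/mol in eight of ten; this step, itself counted, lies at the upper edge of that span. For a further step that belongs to this class, add 1.4 kcal/mol to its barrier in the gas phase to estimate the one in the conductor-like model of toluene, plus or minus 0.4 kcal/mol, the farthest that the span runs from its median; such a margin leaves the continuum model's own error aside. Carried out on this step, the rule gives 25.4 kcal/mol plus 1.4 kcal/mol, that is 26.8 kcal/mol, and the calculation in the conductor-like model of toluene has 27.2 kcal/mol; the gap, 0.4 kcal/mol, lies inside the margin; without the 1.4 kcal/mol of the rule the gap is 1.8 kcal/mol.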